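The starting structure is `C/C(Br)=[C:1]1/[CH2:3][C:4](=O)[O:5]1`, a ring of four atoms: C1, C3, C4 and O5. C1 is double-bonded to a carbon outside the ring that bears a bromine atom and a methyl group. C3 is a methylene group between C1 and C4. C4 is a carbonyl carbon with its oxygen outside the ring, and O5 joins C4 back to C1.

Which ring bonds can go? Opposite bonds of the ring can leave as a pair, and a ring of four atoms has two such pairs. One branch is drawn as `C/C(Br)=[C:1]1/[CH2:3][C:4](=O)[O:5]1>>CC(Br)=[C:1]=[CH2:3].O=[C:4]=[O:5]`. Here C3-C4 and O5-C1 break, while C3-C1 and C4-O5 each rise to a double bond. The fragments are `C=C=C(C)Br` and carbon dioxide, `O=C=O`. The other branch is `C/C(Br)=[C:1]1/[CH2:3][C:4](=O)[O:5]1>>CC(Br)=[C:1]=[O:5].O=[C:4]=[CH2:3]`. Here C3-C1 and C4-O5 break, while C3-C4 and O5-C1 each rise to a double bond. The fragments are `CC(Br)=C=O` and the ketene `C=C=O`.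

What would the structures alone lead one to expect? The forecaster reasoned that C4-O5 would already be weakened in the four-membered ring. It reasoned that the electrons would flow smoothly along the existing pi system as C3-C1 lengthened. For the other branch the forecaster expected that conjugation of the oxygen lone pair with the double bond would strengthen O5-C1. It judged that turning C1 into the central carbon of the cumulated product would be a more demanding reorganization. The forecaster expected that the loss of a ketene would have the lower barrier, and it guessed a size for the gap.

What follows is electronic energy at ωB97M-V/def2-TZVP on geometries from B3LYP-D3(BJ)/def2-SVP in the gas phase wherever nothing else is named, with each barrier counted from the reactant at its lowest located minimum. The blind forecast that the loss of a ketene path would have the lower barrier holds: the barrier in electronic energy above the reactant at its lowest located minimum at ωB97M-V/def2-TZVP//B3LYP-D3(BJ)/def2-SVP in the gas phase on the loss of carbon dioxide path, 52.4 kcal/mol, is higher than that on the loss of a ketene path, 49.2 kcal/mol. On the size of the gap, the blind forecast of 7.0 kcal/mol for the gap by which the loss of a ketene path would lie below the other, both barriers taken in electronic energy above the reactant at its lowest located minimum at ωB97M-V/def2-TZVP//B3LYP-D3(BJ)/def2-SVP in the gas phase, came out 3.8 kcal/mol too large.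

Now the transition states. By bond order is meant the Wiberg bond order in the IAO basis, at B3LYP-D3(BJ)/def2-SVP. What does the saddle point of the carbon dioxide loss look like? The optimised structure has lengths of 1.81 Å for C3-C4 and 2.15 Å for O5-C1 at the transition state of the loss of carbon dioxide path. In that structure C3-C4 stands at 43% of its change in bond order, and O5-C1 stands at 80% of its change in bond order. At the transition state of the loss of carbon dioxide path, C3-C4 is less advanced than O5-C1, and the transition state of the loss of carbon dioxide path is late.

And the saddle point of the ketene loss? It shows lengths of 1.61 Å for C3-C1 and 2.45 Å for C4-O5 at the transition state of the loss of a ketene path. Here C3-C1 stands at 24% of its change in bond order, and C4-O5 stands at 86% of its change in bond order. At the transition state of the loss of a ketene path, C4-O5 is further along than C3-C1, and the transition state of the loss of a ketene path is central.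

Which of the two paths comes out ahead in the calculation? The loss of a ketene path is favoured over the loss of carbon dioxide path, of the paths computed. By the calculation, the barrier in electronic energy above the reactant at its lowest located minimum at ωB97M-V/def2-TZVP//B3LYP-D3(BJ)/def2-SVP in the gas phase of the loss of a ketene path lies 3.2 kcal/mol below that of the loss of carbon dioxide path. Three out of every four levels tried name this same path, and the verdict here stands at ωB97M-V/def2-TZVP.

What about the separated fragments of each branch? The reaction energy in electronic energy between the separate, relaxed molecules of the two sides at ωB97M-V/def2-TZVP//B3LYP-D3(BJ)/def2-SVP in the gas phase on the loss of a ketene path, 34.2 kcal/mol, is higher than that on the loss of carbon dioxide path, 1.8 kcal/mol.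

How does the pair of barriers look at the level of the geometries? The barrier in electronic energy above the reactant at its lowest located minimum at B3LYP-D3(BJ)/def2-SVP in the gas phase on the loss of carbon dioxide path, 47.8 kcal/mol, and that on the loss of a ketene path, 47.2 kcal/mol, are about the same.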